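Exam question: for the step `CCC(=O)c1ccc[c:2]([N+:5]#[C-:7])c1>>CCC(=O)c1ccc[c:2]([C:7]#[N:5])c1`, follow the path from the reactant end to the product end, and state how the bonds change and how high the barrier is.

Answer. Start with the drawing. The reactant `[C-:7]#[N+:5][c:2]1cccc(C(=O)CC)c1` is a benzene ring with two groups on it. The ring has six atoms. One ring carbon bears a propanoyl group, a ketone whose carbonyl carbon is joined directly to the ring and carries an ethyl chain. The other group sits on the ring carbon C2, and a single ring carbon bearing a hydrogen stands between C2 and the ring carbon that holds the ketone. C2 is bonded to N5, and N5 is bonded in turn to the terminal atom C7. As drawn, N5 carries a positive formal charge, C7 carries a negative one, and the two atoms are linked by a triple bond. In the product `CCC(=O)c1ccc[c:2]([C:7]#[N:5])c1` the two atoms have swapped places: C2 is bonded to C7, C7 is bonded to N5, the triple bond is still drawn, and neither atom carries a formal charge. The ketone and the remaining ring atoms are drawn the same on both sides of the arrow.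

As drawn, from left to right, this step is a rearrangement of an isocyanide to a nitrile.

Setting the two structures side by side gives the bond changes. C2-N5 breaks. C2-C7 forms. Three questions are open. How high is the barrier? Where on the path does the transition state lie? Do C2-C7 and C2-N5 change together or one after the other?

Throughout this answer, barriers are counted from the minimum at the reactant end of the path; unless something else is named they are given in electronic energy, in the gas phase, at B3LYP-D3(BJ)/def2-SVP. Likewise, bond orders are Wiberg bond orders in the IAO basis.

The atoms to watch along the path are C2, N5 and C7, and the two distances from C2 are what to read at each point. In the calculation, at 4% of the stretch of the path in which the bonds change the electronic energy at B3LYP-D3(BJ)/def2-SVP in the gas phase is 19.9 kcal/mol above the minimum at the reactant end of the path, with C2-C7 at 2.27 Å (bond order 0.06), C2-N5 at 1.43 Å (0.96).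

The next place to look is the top of the energy profile, with the same two distances from C2 in view. Here, at 63% of that stretch the energy is 42.1 kcal/mol, with C2-C7 at 1.64 Å (bond order 0.69), C2-N5 at 1.79 Å (0.44).

At 63% of that stretch the path is not yet at its end: the energy there lies 61.3 kcal/mol above the minimum at the product end of the path. The step has a -19.2 kcal/mol reaction energy in electronic energy between the minima at the two ends of the path at B3LYP-D3(BJ)/def2-SVP in the gas phase.

How high is the barrier? The calculation finds a 42.1 kcal/mol barrier in electronic energy above the minimum at the reactant end of the path at B3LYP-D3(BJ)/def2-SVP in the gas phase, and beside it stands a 37.1 kcal/mol barrier in electronic energy above the minimum at the reactant end of the path at ωB97M-V/def2-TZVP//B3LYP-D3(BJ)/def2-SVP in the gas phase.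

Where on the path does the transition state lie? In the calculation, the transition state lies at 63% of the stretch of the path in which the bonds change. Moreover, judged by how far the bond changes have come, the transition state is late.

Do the two bonds change together or one after the other? For the bond that forms, C2-C7 reaches half of its change at 54% of the stretch of the path in which the bonds change. For the bond that breaks, C2-N5 reaches half of its change at 57% of that stretch. On the whole path, along the path the bonds change in one stage.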